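In the reaction `CC(C)[C@@]1(C)C[C@@:5]2(C)[N:6]=[CH:7][C@@H:1]1[N:4]=[N:9]2>>CC(C)[C@@]1(C)C[C:5](C)=[N:6][CH:7]=[CH:1]1.[N:4]#[N:9]`, a methyl group sits on bridgehead C5 and one hydrogen on bridgehead C1, and the carbon next to C1 carries a methyl group and an isopropyl group. As drawn, from left to right, this step is a retro-Diels-Alder loss of dinitrogen from the bicyclic adduct of an azine and an alkene. The reactant is a bicycle with three two-atom bridges between C5 and C1. One bridge is N9 and N4, joined by a double bond; a second is N6 and C7, also joined by a double bond; the third is a methylene on C5 joined to that fully substituted carbon on C1. Two bonds break: C5-N9 and N4-C1. N9-N4 becomes a triple bond, and these two nitrogens leave as `N#N`. C5-N6 rises to a double bond and C1-C7 rises to a double bond, while C7-N6 drops to a single bond. What remains is `C[C:5]1=[N:6][CH:7]=[CH:1][C@@](C)(C(C)C)C1`, a six-membered ring with N6 as its one nitrogen, where C5 and C1 each now have three neighbours. Both barriers are electronic energies in the gas phase, counted from the reactant at its lowest located minimum, on geometries from B3LYP-D3(BJ)/def2-SVP. Between B3LYP-D3(BJ)/def2-SVP and B3LYP-D3(BJ)/def2-TZVP this step's barrier moves by -1.2 kcal/mol: from 9.1 kcal/mol to 7.9 kcal/mol. Eight of ten of the 376 steps of its class computed alike show a move between -1.5 kcal/mol and -1.1 kcal/mol, with a median of -1.3 kcal/mol: this step lies inside that span. With the median of the class added, the barrier at B3LYP-D3(BJ)/def2-SVP met the one at B3LYP-D3(BJ)/def2-TZVP within 0.2 kcal/mol in eight of ten or more of the counted steps; the same sum and allowance serve for a next step computed alike. This step itself: 9.1 kcal/mol at B3LYP-D3(BJ)/def2-SVP against 7.9 kcal/mol at B3LYP-D3(BJ)/def2-TZVP, 1.2 kcal/mol apart; with the median added 7.8 kcal/mol, 0.1 kcal/mol apart: within the allowance. This step is itself among the 376 steps counted.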